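What can be read off the drawing alone? The reactant `CC/[CH:6]=[CH:7]/[O:1][CH2:9]/[CH:8]=[CH:2]\C` is an ether. On one side of O1 stands a vinyl unit, C7 and C6, and C6 carries an ethyl group. On the other side stands an allyl unit, the methylene C9, then C8, then C2, and C2 carries a methyl group. The product `CC[C@@H:6]([C@@H:2](C)[CH:8]=[CH2:9])[CH:7]=[O:1]` is an aldehyde with a terminal vinyl group. To get from the one to the other, C6-C2 forms and O1-C9 breaks. C7-O1 rises to a double bond and so does C9-C8, while C6-C7 drops to a single bond, as does C8-C2. The reacting atoms O1, C7, C6, C2, C8 and C9 form a ring of six atoms at the transition state, and its shape is a chair.

What would one say without any number? The forecaster reasoned that the alkyl groups on C6 and C2 should lift the barrier a little over that of an unsubstituted ether of this kind. It thought that the ether bond should give way while the new carbon-carbon bond would still be long. In the forecaster's view the ethyl group on C6 would support this order of events. The forecaster judged that the transition state should lie midway between the two ends. It expected a single pass through one transition state, with no resting place on the way.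

Before any of this can be tested, two conventions have to be known. On the energies: barriers are counted from the minimum at the reactant end of the path; unless something else is named they are given in electronic energy, in the gas phase, at B3LYP-D3(BJ)/def2-SVP. For the bonds, bond orders are Wiberg bond orders in the IAO basis.

How do the two sigma bonds of the six-membered array stand on the way up? The place to look is the gap between C6 and C2 against the gap between O1 and C9: 25% into the stretch of the path in which the bonds change, the electronic energy at B3LYP-D3(BJ)/def2-SVP in the gas phase stands at 22.6 kcal/mol above the minimum at the reactant end of the path; C6-C2 is 2.52 Å long (bond order 0.14), O1-C9 is 1.78 Å long (0.62).

Where is the top, and how high? For this position the path says that the transition state lies at 40% of the stretch of the path in which the bonds change. The climb ends in a barrier in electronic energy above the minimum at the reactant end of the path at B3LYP-D3(BJ)/def2-SVP in the gas phase that comes to 25.2 kcal/mol. A sceptic asks whether the height depends on the method; on the same geometry the second method yields a barrier in electronic energy above the minimum at the reactant end of the path at ωB97M-V/def2-TZVP//B3LYP-D3(BJ)/def2-SVP in the gas phase that comes to 30.6 kcal/mol. As to the height, the blind forecast of 26.0 kcal/mol for the barrier in electronic energy above the minimum at the reactant end of the path at B3LYP-D3(BJ)/def2-SVP in the gas phase lies 0.8 kcal/mol over the calculated value and counts as a hit. The blind forecast that the transition state would be central holds: judged by how far the bond changes have come, the transition state is central.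

Which of the two sigma bonds is ahead there? At the transition state, C6-C2 is less advanced than O1-C9. The midpoints of the two changes answer the same question for the whole path: O1-C9 reaches half of its change at 35% of the stretch of the path in which the bonds change, and C6-C2 reaches half of its change at 56% of that stretch. Concerning the sequence, the blind forecast that O1-C9 would change before C6-C2 along the path holds: along the path O1-C9 changes before C6-C2.

Is there any pause between the two events? On the course of the path: the forecast that the path would run in one stage holds: along the path the bonds change in one stage.

What remains is the product end, where the thing to check is the carbon-carbon distance and what is left between O1 and C9: 98% into the stretch of the path in which the bonds change, the electronic energy at B3LYP-D3(BJ)/def2-SVP in the gas phase stands at 1.3 kcal/mol below the minimum at the reactant end of the path; C6-C2 is 1.69 Å long (bond order 0.88), O1-C9 is 2.49 Å long (0.03).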